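`F/[CH:3]=[CH:7]/[CH:5]=[CH2:6].O=C[C:1](Br)=[CH2:4]`

Notes to self on the bonds. C6-C1 forms and C3-C4 forms; these are the two new bonds. Within the four-carbon chain, C6-C5 drops to a single bond, C7-C3 drops to a single bond, and C5-C7 rises to a double bond. In the other molecule C1-C4 drops to a single bond.

The whole step with labels is `F/[CH:3]=[CH:7]/[CH:5]=[CH2:6].O=C[C:1](Br)=[CH2:4]>>O=C[C@@:1]1(Br)[CH2:6][CH:5]=[CH:7][C@@H:3](F)[CH2:4]1`. The diene is `[CH2:6]=[CH:5]/[CH:7]=[CH:3]/F`, with fluorine on C3 and a plain methylene end at C6. Its partner is `[CH2:4]=[C:1](Br)C=O`, where C1 carries both the bromine and the aldehyde group and C4 is a methylene end. The pairing joins the unsubstituted diene end C6 to the substituted carbon C1, and the fluorine-bearing C3 to the methylene C4. The product `O=C[C@@:1]1(Br)[CH2:6][CH:5]=[CH:7][C@@H:3](F)[CH2:4]1` is a six-membered carbocycle holding one double bond, with two stereocentres, at C1 and at C3.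

At the saddle point the reacting atoms form a ring of six atoms, the arrangement is endo and the diene is s-cis. The saddle point and the minima on both sides were optimised at B3LYP-D3(BJ)/def2-SVP; every other level here is a single point on those geometries.

Questions to keep open. How high is the barrier at the geometry's own level? What do the other levels give for the same saddle point, and which way does each shift point?

Convention for what comes next: unless something else is named, an energy here is an electronic energy at B3LYP-D3(BJ)/def2-SVP in the gas phase, and a barrier is counted from the separated molecules. For this step the optimisation level yields a barrier of 8.9 kcal/mol in electronic energy above the separated molecules at B3LYP-D3(BJ)/def2-SVP in the gas phase. The energy balance of the step is a reaction energy in electronic energy between the separate, relaxed molecules of the two sides at B3LYP-D3(BJ)/def2-SVP in the gas phase that comes to -48.8 kcal/mol.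

Next, the level that shares the same functional name. The single points give a barrier of 18.1 kcal/mol in electronic energy above the separated molecules at B3LYP/6-31G(d)//B3LYP-D3(BJ)/def2-SVP in the gas phase. As for the shift, set against B3LYP-D3(BJ)/def2-SVP, B3LYP/6-31G(d)//B3LYP-D3(BJ)/def2-SVP raises the barrier, counted from the separated molecules, by 9.2 kcal/mol, both in electronic energy in the gas phase. The balance there is a reaction energy in electronic energy between the separate, relaxed molecules of the two sides at B3LYP/6-31G(d)//B3LYP-D3(BJ)/def2-SVP in the gas phase that comes to -40.1 kcal/mol.

Then the remaining level. Here the saddle point has a barrier of 10.3 kcal/mol in electronic energy above the separated molecules at PBE0-D3(BJ)/def2-TZVP//B3LYP-D3(BJ)/def2-SVP in the gas phase. For the two sides I note a reaction energy in electronic energy between the separate, relaxed molecules of the two sides at PBE0-D3(BJ)/def2-TZVP//B3LYP-D3(BJ)/def2-SVP in the gas phase that comes to -51.1 kcal/mol. As for the shift, set against B3LYP-D3(BJ)/def2-SVP, PBE0-D3(BJ)/def2-TZVP//B3LYP-D3(BJ)/def2-SVP raises the barrier, counted from the separated molecules, by 1.4 kcal/mol, both in electronic energy in the gas phase.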